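`C[C:5](C)=[S+:1][O-:7].C1CC1[C:8]#[CH:3]`

The ring in which the bonds change has five atoms: C5, S1, O7, C3 and C8. The reaction as drawn is `C[C:5](C)=[S+:1][O-:7].C1CC1[C:8]#[CH:3]>>C[C:5]1(C)[S:1][O:7][CH:3]=[C:8]1C1CC1`. As drawn, from left to right, this step is a 1,3-dipolar cycloaddition of a sulfine (a thiocarbonyl oxide) to an alkyne. In the drawing, S1 bears a formal positive charge and O7 a formal negative charge, while C5 carries two methyl groups. The alkyne has a cyclopropyl group on C8 and a terminal carbon, C3. Two new bonds close the ring: C5-C8 forms, and O7-C3 forms. C5-S1 drops to a single bond, and the product holds a double bond between C3 and C8. How high is the climb to the saddle point of this step? In which kind of energy is that height given, and from which starting point is it counted?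

For the numbers that follow, the level is ωB97M-V/def2-TZVP//B3LYP-D3(BJ)/def2-SVP in the gas phase and the energies are given in electronic energy, unless something else is named; a barrier is counted from the separated molecules. The calculation finds a barrier in electronic energy above the separated molecules at ωB97M-V/def2-TZVP//B3LYP-D3(BJ)/def2-SVP in the gas phase that comes to 26.0 kcal/mol. The next kind of energy brings a barrier in electronic energy with zero-point energy above the separated molecules at ωB97M-V/def2-TZVP//B3LYP-D3(BJ)/def2-SVP in the gas phase that comes to 27.1 kcal/mol. Enthalpy comes then, with a barrier in enthalpy above the separated molecules at ωB97M-V/def2-TZVP//B3LYP-D3(BJ)/def2-SVP in the gas phase that comes to 26.5 kcal/mol.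

The activation quantity that enters the rate expression of transition-state theory is the difference between the transition state and the reactants in their standard state. For this step the saddle point stands at a barrier in free energy (harmonic, 1 atm) above the separated molecules at ωB97M-V/def2-TZVP//B3LYP-D3(BJ)/def2-SVP in the gas phase that comes to 39.9 kcal/mol. Going from electronic energy to free energy (harmonic, 1 atm) at B3LYP-D3(BJ)/def2-SVP in the gas phase raises the barrier, counted from the separated molecules, by 13.9 kcal/mol. The treatment of low modes is a further choice, and it leads to a barrier in free energy (low modes after Grimme, 1 atm) above the separated molecules at ωB97M-V/def2-TZVP//B3LYP-D3(BJ)/def2-SVP in the gas phase that comes to 40.5 kcal/mol. A change of standard state gives a barrier in free energy (harmonic, 1 M) above the separated molecules at ωB97M-V/def2-TZVP//B3LYP-D3(BJ)/def2-SVP in the gas phase that comes to 38.0 kcal/mol. With both choices made, the figure is a barrier in free energy (low modes after Grimme, 1 M) above the separated molecules at ωB97M-V/def2-TZVP//B3LYP-D3(BJ)/def2-SVP in the gas phase that comes to 38.6 kcal/mol.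

The starting point is the remaining question. The two partners can meet in a complex, and the count can begin there. From that zero the saddle point lies at a barrier in electronic energy above the complex of the two partners at ωB97M-V/def2-TZVP//B3LYP-D3(BJ)/def2-SVP in the gas phase that comes to 30.6 kcal/mol. The same zero in free energy gives a barrier in free energy (harmonic, 1 atm) above the complex of the two partners at ωB97M-V/def2-TZVP//B3LYP-D3(BJ)/def2-SVP in the gas phase that comes to 34.3 kcal/mol. Counted from the complex of the two partners the barrier in electronic energy at B3LYP-D3(BJ)/def2-SVP in the gas phase is 6.8 kcal/mol higher than counted from the separated molecules. Keep basis-set superposition in mind: with a double-zeta basis, partners that sit close use each other's basis functions, so the complex and the saddle point both come out a few kcal/mol too low relative to the separated molecules.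

The step has a -41.6 kcal/mol reaction energy in electronic energy between the minima at the two ends of the path at ωB97M-V/def2-TZVP//B3LYP-D3(BJ)/def2-SVP in the gas phase. It also has a -50.5 kcal/mol reaction energy in electronic energy between the minima at the two ends of the path at B3LYP-D3(BJ)/def2-SVP in the gas phase.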